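Student: How high is the barrier for turning `C[C@H:5]([C:6]#[N:7])CO` into `[C-]#[N+][C@@H](C)CO`, and what does the transition state look like?

Tutor: Let me begin with what a forecaster thought who saw only the two structures. The forecaster pictured a triangle of three atoms, and it reasoned that C5 would sit sideways over the cyano group while the group swings round. Here is what the drawing itself tells us. In the reactant C5 carries a methyl group, a hydroxymethyl group, a hydrogen and the cyano carbon C6, which is triply bonded to N7. In the product the same C5 is attached to N7, and C6 has become the terminal atom with a formal negative charge, next to a formally positive N7. So C5-C6 breaks and C5-N7 forms, and the three reacting atoms make a ring of three at the saddle point.

On the barrier, the forecaster reasoned that the alkyl-type groups on C5 should steady a partial positive charge there, and it expected this to take something off the barrier. The forecaster also thought that the hydroxyl group would count for little in the bridged arrangement. The forecaster held that the cyano group would migrate with its triple bond almost unchanged, so it expected the barrier to stay at the level of an ordinary shift of this kind. On the geometry, the forecaster expected both distances from C5 to be long and close to one another, and it guessed that the distance to C6 would be the slightly shorter of the two. On the position, the forecaster guessed that the transition state would be central.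

Now the calculation. Start with the geometry. The reactant has C5-C6 measuring 1.47 Å at the reactant end of the path, and the product has C5-N7 measuring 1.43 Å at the product end of the path. Between them, the calculation gives C5-N7 at 1.94 Å and C5-C6 at 1.83 Å at the transition state. The saddle point has a single imaginary frequency of 512i cm-1, and along the path the bonds change in one stage.

To ask how far each bond has gone we need a convention: the bond orders are of Wiberg's kind, in the IAO basis and the charges are IAO charges, at B3LYP-D3(BJ)/def2-SVP. With that, the calculation gives a C5-C6 bond order of 0.54 at the transition state and a C5-N7 bond order of 0.39. As for the whole change, on average the two forming and breaking bonds stand at 44% of their change in bond order. Next come the charges. The calculation gives C5 with a charge of -0.12 e at the reactant end of the path, then C5 with a charge of 0.03 e at the transition state. For the cyano carbon it gives C6 with a charge of 0.12 e at the reactant end of the path, then C6 with a charge of -0.10 e at the transition state.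

Now the energy, which also needs its convention: barriers are counted from the minimum at the reactant end of the path; unless something else is named they are given in electronic energy, in the gas phase, at ωB97M-V/def2-TZVP//B3LYP-D3(BJ)/def2-SVP. The calculation gives a 58.3 kcal/mol barrier in electronic energy above the minimum at the reactant end of the path at ωB97M-V/def2-TZVP//B3LYP-D3(BJ)/def2-SVP in the gas phase. For the whole step it gives a reaction energy of 19.1 kcal/mol in electronic energy between the minima at the two ends of the path at ωB97M-V/def2-TZVP//B3LYP-D3(BJ)/def2-SVP in the gas phase.

That leaves the guesses, one at a time. On the forming bond, the blind forecast of 2.05 Å for C5-N7 at the transition state came out 0.11 Å too long, which counts as a hit. On the breaking bond, the forecast of 1.95 Å for C5-C6 came out 0.12 Å too long, which counts as a hit. On where the saddle point lies along the path, the blind forecast that the transition state would be central holds: the transition state is central. On the height of the climb, the blind forecast of 42.0 kcal/mol for the barrier in electronic energy above the minimum at the reactant end of the path at ωB97M-V/def2-TZVP//B3LYP-D3(BJ)/def2-SVP in the gas phase came out 16.3 kcal/mol too low.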